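How far along its path does the saddle point lie in `CC[C:9](=[C:6]=[O:10])[C:4](C)=[O:8].C[CH:3]=[O:1]>>CC[C:9]1=[C:4](C)[O:8][C@@H:3](C)[O:1][C:6]1=[O:10]`, and where does that stand among the steps of its class?

Start with the bonds that have to be made and broken: O8-C3 forms, C6-O1 forms, and no bond is drawn as breaking outright.

The step drawn here, read from left to right, is a [4+2] cycloaddition of an alpha-oxoketene with a carbonyl compound to a 1,3-dioxin-4-one.

Now take the partners one at a time and see what sits at the reacting atoms. The alpha-oxoketene `CC[C:9](=[C:6]=[O:10])[C:4](C)=[O:8]` holds its ketene unit in the chain C9, C6, O10, with a double bond from C9 to C6 and another from C6 to O10. C9 is the substituted end of that unit. It bears an ethyl group, and its other single bond goes to C4. C4 is a ketone carbon: it carries a methyl group and a double bond to O8. C6 carries nothing beyond C9 and O10. Read along the molecule, O8, C4, C9 and C6 make a chain of four atoms, and the new bonds go to its two ends, the ketone oxygen O8 and the ketene carbon C6.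

The other partner, acetaldehyde `C[CH:3]=[O:1]`, brings two atoms. C3 is its carbonyl carbon, with a methyl group and a hydrogen on it, and O1 is its carbonyl oxygen, joined to C3 by a double bond and to nothing else. The pairing in the drawing is definite: the ketone oxygen O8 goes to the aldehyde carbon C3, and the aldehyde oxygen O1 goes to the ketene carbon C6.

The double bonds then have to shift. O8-C4 drops to a single bond, C4-C9 rises to a double bond, C9-C6 drops to a single bond, and C3-O1 drops to a single bond. C6 is drawn with a double bond to O10 on both sides of the arrow.

The product `CC[C:9]1=[C:4](C)[O:8][C@@H:3](C)[O:1][C:6]1=[O:10]` is drawn with a six-membered ring holding two oxygen atoms. Walking round it, C9 with its ethyl group has a double bond to C4 with its methyl group, then come O8, C3 and O1, and then C6 with its carbonyl oxygen O10, which closes back to C9. C3 is drawn as a stereocentre, bearing its methyl group and its hydrogen between O8 and O1.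

A bond's progress is the share made of its change in Wiberg bond order from end to end of the path; the energies, electronic, in the gas phase, at B3LYP-D3(BJ)/def2-SVP, count from the complex of the two partners. 7.1 kcal/mol is the barrier, -29.2 kcal/mol the reaction energy. The saddle point has O8-C3 at 2.26 Å (bond order 0.13) and C6-O1 at 2.09 Å (bond order 0.21). On the mean the two forming bonds have come 16% of their way at the saddle point; the 141 steps of its class computed alike show a median of 24%, eight of ten between 18% and 32%: this step lies under the lower end of that span. Halved at the median of their reaction energies, -22.9 kcal/mol, these steps show a median of 22% at the saddle points of the more downhill half and of 27% in the other half: in this class the bonds have come less far at the saddle points of the more downhill steps; this step is of the more downhill half. Three classes, computed alike and ordered by their median reaction energies, each with that median and, behind it, the median of how far the bonds have come at its saddle points: 127 steps of the kind a 1,3-dipolar cycloaddition of an azomethine ylide to an alkyne: -67.6 kcal/mol, 21%; this step's own class, 141 steps: -22.9 kcal/mol, 24%; 54 steps of the kind a [2+2] cycloreversion of a 4-alkylidene beta-lactone to two ketenes: +24.5 kcal/mol, 57%. A next step of this step's class has 8 points to allow for around the class's median: eight of ten or more of its steps keep within that; less far the more downhill that next step is.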